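At the reacting atoms of the ketone `C[C:1](=[O:9])[C@@H:2](c1ccncc1)[SiH:7](C)C`, the groups can be read directly from the drawing: C1 is the carbonyl carbon, double-bonded to O9 and carrying a methyl group, while its neighbour C2 carries one hydrogen, a pyridine ring and Si7. The ring is attached through the carbon opposite its nitrogen. Si7 carries one hydrogen and two methyl groups, and C2 is drawn as a stereocentre with a defined configuration. The other side of the step is the silyl enol ether `C/[C:1]([O:9][SiH:7](C)C)=[CH:2]\c1ccncc1`, a neutral isomer of the ketone. The step drawn here, read from left to right, is a 1,3-shift of a silyl group from carbon to oxygen. On the product side the Si7-O9 bond is new, and the Si7-C2 bond is gone: Si7 passes from C2 to O9. C1-O9 drops to a single bond, and C2-C1 rises to a double bond. O9 links C1 to Si7 in the product. C1 carries the methyl group and O9, and C2 carries one hydrogen and the pyridine ring; C2 is no longer a stereocentre. The new double bond is drawn with a defined geometry, the methyl group and the pyridine ring standing on the same side of it. Each reaction energy is taken between the reactant and the product, each at its lowest located minimum; one set of geometries, optimised at B3LYP-D3(BJ)/def2-SVP, serves both levels; the energies are electronic, in the gas phase. This step's reaction energy is -8.4 kcal/mol at B3LYP-D3(BJ)/def2-SVP and -11.2 kcal/mol at B3LYP-D3(BJ)/def2-TZVP: a shift of -2.8 kcal/mol. Within the class, over 203 counted steps, the shift has its median at -2.5 kcal/mol; -3.3 kcal/mol to -1.8 kcal/mol holds eight of ten; this step is among those counted and lies inside that span. As to a further step of the class, take 2.5 kcal/mol off the value at B3LYP-D3(BJ)/def2-SVP, and the result estimates its reaction energy at B3LYP-D3(BJ)/def2-TZVP, usually to within 0.8 kcal/mol (how far the span above reaches from its median); that margin is on the change of level alone. Worked on this step, -8.4 kcal/mol less 2.5 kcal/mol makes -10.9 kcal/mol; the value computed at B3LYP-D3(BJ)/def2-TZVP is -11.2 kcal/mol; 0.3 kcal/mol apart, inside the margin.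

How often such an estimate holds was counted on some computed cases of the class; for further cases it may hold less often.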